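`C[C:1](C#N)([CH3:6])[CH2:7][OH:9]`

On the quaternary carbon C1 of `C[C:1](C#N)([CH3:6])[CH2:7][OH:9]` sit a cyano group, a methyl group, the methyl carbon C6 and the hydroxymethyl carbon C7, and the step is drawn as `C[C:1](C#N)([CH3:6])[CH2:7][OH:9]>>C[C:1](C#N)=[CH2:6].[O:9]=[CH2:7].[H][H]`. In this step, as in every member of its class, a hydrogen-hydrogen bond forms, a carbon-carbon bond breaks, a carbon-hydrogen bond breaks, a hydrogen-oxygen bond breaks, a carbon-carbon single bond becomes a double bond and a carbon-oxygen single bond becomes a double bond; the members are steps that start from one molecule, all from two public data sets and recomputed here. In the steps of one class the same bonds change and the same ones share an atom; the members have at most 8 non-hydrogen atoms. The reactant is a nitrile and a primary alcohol in one molecule. C6 is one of the two methyl carbons on C1, and H6 is one of the hydrogens on C6. C7 is a methylene carbon that bears the hydroxyl oxygen O9, and H9 is the hydroxyl hydrogen on O9. Three bonds break: C6-H6, C1-C7 and O9-H9. One bond forms, H9-H6, between the two named hydrogens. C1-C6 rises to a double bond, and C7-O9 rises to a double bond. The reacting atoms H6, C6, C1, C7, O9 and H9 form a ring of six atoms at the saddle point. The new alkene `[CH2:6]=[C:1](C)C#N` has the cyano group and the methyl group on C1 and a terminal methylene at C6. The new carbonyl group of formaldehyde, `[CH2:7]=[O:9]`, joins C7 to O9, and dihydrogen, `[H][H]`, is the H9-H6 molecule. Measured from the minimum at the reactant end of the path, the two barriers share one level, B3LYP-D3(BJ)/def2-SVP in the gas phase, which also gave geometries and harmonic frequencies; in this class one molecule passes through the saddle point. A barrier with zero-point energy is the electronic barrier plus the change in the energy that vibrations retain at absolute zero. This step's barrier: 80.9 kcal/mol in electronic energy, 73.6 kcal/mol with zero-point energy; the correction is -7.3 kcal/mol. Among 41 steps of this class the correction runs from -8.4 kcal/mol to -6.2 kcal/mol in four cases of five, with -7.3 kcal/mol as its median; the step told here lies inside that range. An estimate for a further step of the class: its electronic barrier with 7.3 kcal/mol taken off, give or take 1.1 kcal/mol; at least four counted steps in five bear that out. 80.9 kcal/mol less 7.3 kcal/mol leaves 73.6 kcal/mol; computed: 73.6 kcal/mol; the gap, 0.0 kcal/mol, lies inside the margin. On the same geometries the more reliable ωB97M-V/def2-TZVP gives this step an electronic barrier of 92.0 kcal/mol.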